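The forecaster's first thought on seeing `[CH2:9]=[O+:3][O-:6].CCS[CH:1]=[CH2:8]>>CCS[C@H:1]1[CH2:9][O:3][O:6][CH2:8]1` was that a dipole with C9 at one end and O6 at the other would add across the double bond of the alkene. The step drawn here, read from left to right, is a 1,3-dipolar cycloaddition of a carbonyl oxide to an alkene. Partner A is `[CH2:9]=[O+:3][O-:6]`, which bears O3, O6 and C9, and partner B is `[CH2:8]=[CH:1]SCC`, which bears C1 and C8. Two bonds must form, C9-C1 and O6-C8. C1-C8 drops to a single bond, and C9-O3 drops to a single bond. The product is a five-membered ring that carries the ethylthio group.

What more can a drawing alone offer? The forecaster reasoned that the ethylthio group on C1 would push electron density through the double bond toward C8. It mistook O6 for the atom most eager to accept electrons from the alkene, though in a carbonyl oxide that atom is the carbon, C9. The forecaster expected the O6-C8 distance at the transition state to be fairly short, and it expected the C9-C1 distance to be clearly longer. The forecaster assumed that a very reactive dipole and a donor-bearing alkene would have a narrow frontier gap. It concluded that the barrier above the separated molecules would be low. The forecaster judged that bond formation would be incomplete at the saddle point, and that the transition state would be early.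

Each of these claims needs a number. What kind of path is it? In the calculation, the path runs in one stage.

How long are the two contacts at the saddle point? The optimised structure has C9-C1 measuring 2.37 Å at the transition state; the forecast of 2.55 Å for C9-C1 came out 0.18 Å too long. At the oxygen end, the same structure has O6-C8 measuring 2.26 Å; the forecast of 2.05 Å for O6-C8 came out 0.21 Å too short. What do these contacts become in the ring? The product has C9-C1 measuring 1.55 Å at the product end of the path and O6-C8 measuring 1.42 Å.

Length is one measure of a bond; a second one is needed, and here the charges are IAO charges and the bond orders are of Wiberg's kind, in the IAO basis, at B3LYP-D3(BJ)/def2-SVP. The forming bonds show a C9-C1 bond order of 0.26 at the transition state and an O6-C8 bond order of 0.25. Inside the partners, the structure shows a C9-O3 bond order of 1.39 and a C1-C8 bond order of 1.63. How much of the journey does that make? C9-C1 has made 24% of its change in bond order, and O6-C8 has made 23% of its change in bond order. The two forming bonds have made 24% of their change in bond order on average. Are the two new bonds in balance? The saddle point has a synchronicity of 0.98 at the transition state, and at the transition state, C9-C1 and O6-C8 are about equally far along. Where on the path, then, does the saddle point stand? The blind forecast that the transition state would be early holds: the transition state is early.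

Which way does charge flow? Partner B has given up 0.08 e of charge at the transition state, and partner A has taken up 0.08 e of charge at the transition state. Which orbitals are involved in that flow? Partner B brings the HOMO of partner B at -5.8 eV at B3LYP-D3(BJ)/def2-SVP, and partner A brings the LUMO of partner A at -2.6 eV at B3LYP-D3(BJ)/def2-SVP. The gap from the HOMO of partner A to the LUMO of partner B at B3LYP-D3(BJ)/def2-SVP, 6.9 eV, is larger than the gap from the HOMO of partner B to the LUMO of partner A at B3LYP-D3(BJ)/def2-SVP, 3.3 eV.

Any talk of cost needs a stated footing: what follows is electronic energy at M06-2X/def2-TZVP on geometries from B3LYP-D3(BJ)/def2-SVP in the gas phase wherever nothing else is named, with each barrier counted from the separated molecules. What does deforming the partners cost? In the calculation, the electronic distortion energy of partner B at B3LYP-D3(BJ)/def2-SVP in the gas phase, 3.1 kcal/mol, is smaller than that of partner A, 5.4 kcal/mol. What do the partners get back from their contact? The saddle point has an electronic interaction energy of -14.4 kcal/mol between the two distorted partners at the transition state at B3LYP-D3(BJ)/def2-SVP in the gas phase. And the whole step, from the partners to the ring? It comes with a reaction energy of -66.8 kcal/mol in electronic energy between the separate, relaxed molecules of the two sides at M06-2X/def2-TZVP//B3LYP-D3(BJ)/def2-SVP in the gas phase.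

The remaining question is the barrier. Starting at the complex, the step has a barrier in electronic energy above the complex of the two partners at M06-2X/def2-TZVP//B3LYP-D3(BJ)/def2-SVP in the gas phase that comes to 6.1 kcal/mol. Set against the separated molecules, the step has a barrier in electronic energy above the separated molecules at M06-2X/def2-TZVP//B3LYP-D3(BJ)/def2-SVP in the gas phase that comes to -0.8 kcal/mol. The blind forecast of 3.5 kcal/mol for the barrier in electronic energy above the separated molecules at M06-2X/def2-TZVP//B3LYP-D3(BJ)/def2-SVP in the gas phase came out 4.3 kcal/mol too high. The separated molecules first bind to a complex that lies 6.9 kcal/mol below them; the saddle point lies above that complex and below the separated molecules: hence the minus sign.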